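Student: How would I judge, from the drawings alone, how hard this acyl shift is and which of its two bonds has changed further at the saddle point?

Here is the problem as it is set. Take the reaction `C[C:3]1=[CH:7][CH:6]2C(C[C:4]2=O)C1>>C[C:3]12CC(C[C:4]1=O)[CH:6]=[CH:7]2`. Give the barrier, and say which of the two bonds C3-C4 and C4-C6 is further along at the transition state. For the convention, energies are given in electronic energy at B3LYP-D3/TZVP in the gas phase, unless something else is named, and a barrier is counted from the reactant as the data set optimised it on its own. The energies are the RGD1 data set's own, at B3LYP-D3/TZVP; the set assigned the saddle point to this reaction with a trained classifier and reports no path followed from it at a DFT level; bond orders and charges are ours, at B3LYP-D3(BJ)/def2-SVP on the data set's geometries.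

Begin with the drawings. In the reactant `C[C:3]1=[CH:7][CH:6]2C(C[C:4]2=O)C1` a four-membered ring holding the ketone shares an edge with a five-membered ring that holds the double bond. C4 is the carbonyl carbon and is bonded to C6. C6 is bonded to C7, and C7 is doubly bonded to C3, which bears the methyl group. In the product `C[C:3]12CC(C[C:4]1=O)[CH:6]=[CH:7]2` the carbonyl carbon is attached to C3 in place of C6. So C4-C6 breaks and C3-C4 forms. C3-C7 drops to a single bond, and C7-C6 rises to a double bond. The four reacting atoms C3, C7, C6 and C4 make up a ring of four at the saddle point.

What kind of transition state goes with such a shift? The forecaster pictured a stretched arrangement in which the old bond would be given up to a large extent while the new one would only be beginning. It reasoned that the acyl carbon and the three-carbon unit would each be stabilised as fragments, so that the barrier should stay within bounds. It argued that the barrier should still be high, since a carbon-carbon single bond would have to be sacrificed before the new one could pay for it. The forecaster reasoned that the methyl group on C3 would hold back bond formation there, so the forming distance should exceed the breaking one.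

Now the geometry. The calculation gives lengths of 2.27 Å for C3-C4 and 2.06 Å for C4-C6 at the transition state. For the forming bond, the forecast of 2.30 Å for C3-C4 came out 0.03 Å too long, which counts as a hit. For the breaking bond, the forecast of 2.15 Å for C4-C6 came out 0.09 Å too long, which counts as a hit.

Distances of two different bonds are awkward to set against each other, and bond orders help here; bond orders are Wiberg bond orders in the IAO basis and charges are IAO charges, at B3LYP-D3(BJ)/def2-SVP on the data set's geometries. The calculation finds C3-C4 with a bond order of 0.28 at the transition state and C4-C6 with a bond order of 0.37. On how far each has come: C3-C4 has made 29% of its change in bond order, and C4-C6 has made 62% of its change in bond order. The other two edges of the four-atom ring show C7-C6 with a bond order of 1.25 and C3-C7 with a bond order of 1.31.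

That leaves the height. The calculation gives a barrier of 50.0 kcal/mol in electronic energy at B3LYP-D3/TZVP in the gas phase (above the reactant as the data set optimised it on its own). On this count, the blind forecast of 37.0 kcal/mol for the barrier in electronic energy at B3LYP-D3/TZVP in the gas phase (above the reactant as the data set optimised it on its own) came out 13.0 kcal/mol too low. Between the two sides the calculation finds a reaction energy of -4.1 kcal/mol in electronic energy at B3LYP-D3/TZVP in the gas phase (between the molecules of the two sides, each as the data set optimised it on its own). For the way back it gives a 54.2 kcal/mol reverse barrier in electronic energy at B3LYP-D3/TZVP in the gas phase (above the product as the data set optimised it on its own).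

The answer: a barrier of 50.0 kcal/mol in electronic energy at B3LYP-D3/TZVP in the gas phase (above the reactant as the data set optimised it on its own); C4-C6 further along than C3-C4 at the transition state.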